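The reaction as drawn is `C1(C(NCc2cccc(/[CH:6]=[CH:9]/C(=O)OC)c2)=CC(=O)c2c1cccn2)=O.[cH:8]1[cH:7][cH:4]o[cH:2]1>>c1ccnc2c1C(C(=CC2=O)NCc1cccc(c1)[C@@H:6]1[C@H:4]2O[C@H:2]([CH:8]=[CH:7]2)[C@H:9]1C(=O)OC)=O`. On the left stand the substrate and the furan. In the substrate, the alkene C9-C6 carries the methyl ester group on C9 and a meta-substituted aryl ring on C6. That ring bears a methylene group linked through nitrogen to a fused bicyclic dione, and this part of the molecule is drawn the same on both sides. In the furan, C4 and C2 are the ring carbons bonded to oxygen, and C7 and C8 complete the ring between them. On the right, C6-C4 and C9-C2 are new bonds, and the oxygen atom bridges C4 and C2. In the product, C9-C6, C4-C7 and C8-C2 are drawn as single bonds, and C7-C8 is a double bond. Read left to right, the step is a Diels-Alder reaction.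

The forecaster was given the structures, the bonds that change, the method and the questions, and no number. The forecaster reasoned that the furan should be a poor diene because it would have to give up the stabilisation of its ring. It judged that the alkene would be activated by only one ester group. The forecaster expected the aryl group to work against reactivity because its conjugation with the alkene would be lost at the saddle point. It concluded that the barrier should lie above that of a simple acrylate. The forecaster argued that an energy measured from separated molecules would include no entropy penalty. It assumed that dispersion attraction between the partners would lower the value. The forecaster reasoned that the ester group would polarise the alkene and make C6 the electrophilic end. The furan should attack at C6 first. Charge should then build at C9 and the ester group could stabilise it there. It reasoned that the aryl group on C6 would oppose this preference somewhat and keep the difference between the forming bonds moderate. The forecaster concluded that C6-C4 would be the shorter forming bond and C9-C2 the longer one.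

Both energies and geometries were obtained with a neural network potential, OrbMol v2. The potential was built to copy ωB97M-V/def2-TZVPD. A small network trained on similar steps at the potential's target DFT level corrected geometries and energies alike. Gas-phase electronic energy is meant, measured from the separate molecules. The calculation gives the step a 17.5 kcal/mol barrier. The blind forecast of 21.0 kcal/mol for the barrier turned out 3.5 kcal/mol too high. Overall, the step has an energy of reaction of -12.7 kcal/mol between the isolated, relaxed molecules of both sides. The path was traced from one initial conformer.

GFN2-xTB supplied charges and Wiberg bond orders. The new bonds show a bond order of 0.40 for C6-C4 in the transition structure and a bond order of 0.34 for C9-C2. The bond between the alkene carbons has a bond order of 1.39 for C9-C6. The carbons of the furan ring give a bond order of 1.28 for C4-C7, a bond order of 1.57 for C7-C8 and a bond order of 1.30 for C8-C2.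

Among the distances, the optimised structures have a C6-C4 distance of 1.57 Å at the product end and C9-C2 measuring 1.57 Å at the product end. Next comes C6-C4 measuring 2.05 Å at the transition state. The forecast of 2.08 Å for C6-C4 ended up 0.03 Å too long. C9-C2 at the transition state, 2.15 Å, is longer than C6-C4, 2.05 Å. The blind guess of 2.33 Å for C9-C2 at the saddle point proved 0.18 Å too long. The carbonyl group on the alkene lies away from the diene (exo), and the other approach is not told here.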